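Which bonds change in the step `C[Si:4](C)(C)[C:7](c1c(F)c(F)c(F)c(F)c1F)=[O:6]>>C[Si:4](C)(C)[O:6][C:7]c1c(F)c(F)c(F)c(F)c1F`, what is its barrier, and what margin belongs on a further reaction of its class?

The silicon atom Si4 carries three methyl groups, and its fourth bond runs to the carbonyl carbon C7. C7 has three neighbours: Si4, O6 through a double bond, and one carbon of an aryl ring. O6 is the end of the carbonyl group, bonded to C7 alone. The aryl group is pentafluorophenyl. Its ring has six carbon atoms: five of them carry one fluorine each, and the remaining one is the point of attachment. Fluorine therefore occupies both ortho positions, both meta positions and the para position. The whole reactant, `C[Si](C)(C)C(=O)c1c(F)c(F)c(F)c(F)c1F`, is neutral and has a silicon-carbon bond between its silyl and acyl parts. The step drawn here, read from left to right, is a 1,2-shift of silicon from carbon to oxygen in an acylsilane.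

Three bonds change, all among the atoms Si4, C7 and O6. The Si4-O6 bond forms. The Si4-C7 bond breaks. The C7-O6 bond drops to a single bond. The three methyl groups remain on Si4, and the pentafluorophenyl group remains on C7, with the fluorines and the ring as drawn in the reactant. Reactant and product hold the same atoms, so the step is an isomerisation. The product, `C[Si:4](C)(C)[O:6][C:7]c1c(F)c(F)c(F)c(F)c1F`, is a neutral siloxycarbene: O6 now bears Si4 and C7 through single bonds, and C7 bears two groups, the oxygen and the aryl ring, with no hydrogen on it.

Both barriers count from the reactant at its lowest located minimum, at B3LYP-D3(BJ)/def2-SVP in the gas phase, with geometries and harmonic frequencies of that level; in this class one molecule passes through the saddle point. Added here is the change in zero-point energy, the energy that a molecule's vibrations keep even at absolute zero. 36.4 kcal/mol in electronic energy, 35.4 kcal/mol with zero-point energy: a correction of -1.0 kcal/mol. In the 81 reactions counted for this class the median correction is -0.7 kcal/mol, four in five from -1.1 kcal/mol to -0.4 kcal/mol. For a further reaction of the class: its electronic barrier less 0.7 kcal/mol, margin 0.4 kcal/mol: enough in at least four of five counted reactions. What the median correction gives here, 35.7 kcal/mol, misses the computed 35.4 kcal/mol by 0.3 kcal/mol: inside the margin.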